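`COC(=O)[C:4]([CH2:1][CH2:9][C:2](F)=[CH2:8])=[CH2:5]`

Six carbons make up the ring where the bonds change: C5, C4, C1, C9, C2 and C8, a chain closed into a loop by the link between C8 and C5. Drawn out, the reaction is `COC(=O)[C:4]([CH2:1][CH2:9][C:2](F)=[CH2:8])=[CH2:5]>>COC(=O)[C:4](=[CH2:1])[CH2:5][CH2:8][C:2](F)=[CH2:9]`. Read the left side. C4 holds the ester group and sits in a double bond to C5, a methylene end. C2 holds the fluorine and sits in a double bond to C8, the other methylene end. C1 and C9 are the two saturated carbons of the tether between them, joined by a single bond. Now the right side. C8-C5 forms, and C9-C1 breaks. C5 and C8 are now the tether carbons, while C1 and C9 are the methylene ends. So C1-C4 rises to a double bond, and C2-C9 rises to a double bond as well. C4-C5 drops to a single bond, and C8-C2 drops to a single bond. The ester group stays on C4 and the fluorine stays on C2, and both stand outside the ring. Each side of the drawing has two double bonds in the chain and a single bond between two tether carbons.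

As drawn, from left to right, this step is a Cope rearrangement. The molecules on the two sides of this step are the same, though atoms have changed places: the step is degenerate.

Now for the path. For the numbers, what follows is electronic energy at B3LYP-D3(BJ)/def2-SVP in the gas phase, with each barrier counted from the minimum at the reactant end of the path, wherever nothing else is named. As for how far a bond has moved, by bond order is meant the Wiberg bond order in the IAO basis.

What distances do C8-C5 and C9-C1 show partway up? At 25% of the stretch of the path in which the bonds change, the electronic energy at B3LYP-D3(BJ)/def2-SVP in the gas phase is 26.4 kcal/mol above the minimum at the reactant end of the path, with C8-C5 at 2.32 Å (bond order 0.17), C9-C1 at 1.79 Å (0.81). Where does the transition state lie? The transition state lies at 50% of the stretch of the path in which the bonds change. Is it early, central or late? Early or late is judged here by the bond orders: on average the two forming and breaking bonds have come 50% of their way at the transition state (early under 40%, late over 60%), which makes it central; the place on the way, in per cent of the stretch, is a second measure. The six reacting atoms there lie in a boat, roughly as in the boat form of cyclohexane. How high is the transition state? The calculation finds a barrier of 35.8 kcal/mol at B3LYP-D3(BJ)/def2-SVP in the gas phase, in electronic energy, above the minimum at the reactant end of the path. Beside it stands a barrier of 41.3 kcal/mol at ωB97M-V/def2-TZVP//B3LYP-D3(BJ)/def2-SVP in the gas phase, in electronic energy, above the minimum at the reactant end of the path. Along the path the bonds change in one stage.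

Back to C8-C5 and C9-C1: at 100% of the stretch of the path in which the bonds change, the electronic energy at B3LYP-D3(BJ)/def2-SVP in the gas phase is 15.3 kcal/mol above the minimum at the reactant end of the path, with C8-C5 at 1.61 Å (bond order 0.93), C9-C1 at 2.62 Å (0.05). The point at 100% of that stretch is not the path's end: its energy stands 14.6 kcal/mol above the minimum at the product end of the path. The step comes out with a 0.7 kcal/mol reaction energy at B3LYP-D3(BJ)/def2-SVP in the gas phase, in electronic energy, between the minima at the two ends of the path.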